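`CC(C)(C)[C:8](=[O:2])[SiH3:6]>>CC(C)(C)[C:8][O:2][SiH3:6]`

`CC(=O)c1ccc([C:8](=[O:2])[SiH3:6])cc1>>CC(=O)c1ccc([C:8][O:2][SiH3:6])cc1`

The pair shown is made of two reactions of a single class: from left to right as drawn, a 1,2-shift of silicon from carbon to oxygen in an acylsilane each time.

One group separates the two reactions: the substituent on C8, tert-butyl in the tert-butyl member and 4-acetylphenyl in the 4-acetylphenyl member. On the left-hand side of each reaction stands the acylsilane: C8 carries that group, a double bond to O2 and a single bond to Si6, and Si6 bears three hydrogens. On the right-hand side stands one molecule in which O2 links C8 to Si6, and C8 has two bonds, one to the group and one to O2. In both members the new bond is Si6-O2 and the bond that is lost is Si6-C8, and C8-O2 drops to a single bond. The changed group sits directly on C8, an atom whose bonds change, on both sides of the arrow. In the tert-butyl member C8 is bonded to a carbon carrying three methyl groups. In the 4-acetylphenyl member C8 is bonded to a carbon of a six-membered benzene ring, and the acetyl group stands on the ring carbon para to that one.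

Neither the kind of energy nor the medium changes: each number is an electronic reaction energy in the gas phase; two reaction energies within 1.0 kcal/mol of each other are too close to call; otherwise the more negative one is named as the lower; both reaction energies are defined alike: the difference between the reactant and the product, each at its lowest located minimum, with the left-hand side subtracted; the four numbers rest on the structures optimised at B3LYP-D3(BJ)/def2-SVP.

The tert-butyl member's reaction energy at M06-2X/def2-TZVP amounts to 28.2 kcal/mol, the 4-acetylphenyl member's to 25.8 kcal/mol; the two differ by 2.4 kcal/mol, with the 4-acetylphenyl member the lower.

At ωB97M-V/def2-TZVP the reaction energy of the tert-butyl member is 28.9 kcal/mol and that of the 4-acetylphenyl member 26.5 kcal/mol; the 4-acetylphenyl member's reaction energy is the lower of the two, by 2.4 kcal/mol.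

The difference, the 4-acetylphenyl member's reaction energy less the tert-butyl member's, is itself a reaction energy: that of a formal exchange, the 4-acetylphenyl member's reaction run forwards and the tert-butyl member's run backwards.

On going from M06-2X/def2-TZVP to ωB97M-V/def2-TZVP the reaction energy of the tert-butyl member shifts by +0.7 kcal/mol, the one of the 4-acetylphenyl member by +0.7 kcal/mol: the difference stays at -2.4 kcal/mol, the same to the tenth.

For 98 pairs from 80 reactions of the class, by size, reaction energies shift by 0.6 kcal/mol in the median and differences change by 0.1 kcal/mol; eight in ten differences change by no more than 0.2 kcal/mol; of 47 pairs with a lower member at M06-2X/def2-TZVP, that member is still the lower at ωB97M-V/def2-TZVP in 45, the other one in none, and the call is too close in 2; this pair is part of that count.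

If a further pair from the class is to be judged, no correction is applied: the difference at M06-2X/def2-TZVP is taken over at ωB97M-V/def2-TZVP, and eight times out of ten that misses by 0.2 kcal/mol or less; the lower member stays the lower in 45 of 47 pairs that can be ranked; for a single reaction energy the median shift is 0.6 kcal/mol, two times the difference's 0.1 kcal/mol or more; the counts compare one setting with the other and give no verdict on either level.

The rule holds exactly here: the difference is the same to the tenth at both settings; and the 4-acetylphenyl member keeps the lower reaction energy from M06-2X/def2-TZVP to ωB97M-V/def2-TZVP.

How often such an estimate holds was counted on some computed cases of the class; for further cases it may hold less often.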